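`C[C@:8]12C[C@H:3]1C(=O)O2`

The bonds that change lie in a ring of three atoms: C8, C3 and H3. The reactant `C[C@:8]12C[C@H:3]1C(=O)O2` is a bicyclic lactone. C8 carries the methyl group and the ring oxygen. C3 carries H3 and the carbonyl carbon. One methylene carbon bridges the two, so C8, C3 and that methylene make up a cyclopropane, and the C8-C3 edge is shared with the ring that contains the ester group. In the product `C[C@H:8]1C[C+:3]=C([O-])O1` this shared edge is gone and a single five-membered ring is left, made of C8, the methylene carbon, C3, the former carbonyl carbon and the ring oxygen.

Three changes link the two drawings. C8-C3 breaks. C3-H3 breaks. C8-H3 forms. H3 thus passes from one end of the opening edge to the other end. C3 is drawn afterwards with a positive formal charge and a double bond to the neighbouring carbon, whose exocyclic oxygen is drawn with a negative formal charge.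

Several things are open. Does the path contain an intermediate? Where on it does the transition state lie? How do the hydrogen shift and the ring opening stand to each other at that point? How high is the barrier?

Two conventions come before any value. For the energies, unless something else is named, an energy here is an electronic energy at B3LYP-D3(BJ)/def2-SVP in the gas phase, and a barrier is counted from the minimum at the reactant end of the path. For the bonding, by bond order is meant the Wiberg bond order in the IAO basis, by charge the IAO charge.

The place to look at the reactant end is the triangle itself, that is, the position of H3 relative to its two carbon neighbours and the length of the shared edge. The calculation gives a point there: 3% into the stretch of the path in which the bonds change, the electronic energy at B3LYP-D3(BJ)/def2-SVP in the gas phase stands at 39.5 kcal/mol above the minimum at the reactant end of the path; C8-H3 is 1.97 Å long (bond order 0.02), C3-H3 is 1.11 Å long (0.91), C8-C3 is 1.79 Å long (0.80).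

On the question of an intermediate, the path runs in one stage. As to the saddle point, the transition state comes at 37% of the stretch of the path in which the bonds change, and judged by how far the bond changes have come, the transition state is late. For the bond that H3 makes and the edge that opens, the calculation finds that C8-H3 and C8-C3 are about equally far along at the transition state.

The height of the saddle point comes next. The calculation gives a barrier of 67.2 kcal/mol in electronic energy above the minimum at the reactant end of the path at B3LYP-D3(BJ)/def2-SVP in the gas phase. On the same geometries the calculation gives a barrier of 65.0 kcal/mol in electronic energy above the minimum at the reactant end of the path at ωB97M-V/def2-TZVP//B3LYP-D3(BJ)/def2-SVP in the gas phase.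

What remains is the product end of the path. The things to look at there are the distance between H3 and its former partner C3, the bond of H3 to C8, and the gap between the two carbon atoms that once shared the edge. The calculation gives this point: 99% into the stretch of the path in which the bonds change, the electronic energy at B3LYP-D3(BJ)/def2-SVP in the gas phase stands at 57.1 kcal/mol above the minimum at the reactant end of the path; C8-H3 is 1.11 Å long (bond order 0.91), C3-H3 is 2.22 Å long (0.02), C8-C3 is 2.10 Å long (0.15).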